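Question: for the addition of `C=CCN=[N+]=[N-]` to `CC1=CC1`, how high is the barrier at each level applied to the same set of optimised structures?

Start with the structures as drawn. In the labelled azide `C=CC[N:7]=[N+:4]=[N-:8]`, N7 carries the allyl group through its methylene carbon, N4 is the central nitrogen with the formal positive charge, and N8 is the terminal nitrogen with the formal negative charge. In the labelled cyclopropene `C[C:9]1=[CH:6]C1`, C9 bears the methyl group, C6 bears a hydrogen, and both are tied to the one ring methylene. The product `C=CC[N:7]1[N:4]=[N:8][C@:9]2(C)C[C@H:6]12` shows where the ends of the azide go. N7-C6 forms and N8-C9 forms, so the allyl-bearing nitrogen ends up on the carbon with the hydrogen, and the terminal nitrogen on the carbon with the methyl group. C6-C9 drops to a single bond, as does N7-N4, and the three-membered carbon ring stays in place, now sharing the C6-C9 edge with the new nitrogen-containing ring. At the saddle point the reacting atoms N7, N4, N8, C9 and C6 form a ring of five atoms.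

The saddle point and the minima on both sides were optimised at B3LYP-D3(BJ)/def2-SVP; every other level is a single point on those structures. What does each level give for the climb? What does it give for the reaction energy? Which way does each one shift the barrier against the geometry's own level, and by how much?

A convention comes before any number: unless something else is named, an energy here is an electronic energy at B3LYP-D3(BJ)/def2-SVP in the gas phase, and a barrier is counted from the separated molecules.

Now the barriers. For this addition, with the saddle point and the minima on both sides kept as optimised at B3LYP-D3(BJ)/def2-SVP, the barrier in electronic energy above the separated molecules in the gas phase comes to 10.2 kcal/mol at B3LYP-D3(BJ)/def2-SVP, 16.5 kcal/mol at B3LYP/def2-SVP, 15.4 kcal/mol at M06-2X/6-311+G(d,p) and 13.8 kcal/mol at M06-2X/6-31G(d).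

The reaction energies come next, in the same order of levels. The geometry's own level yields a -53.1 kcal/mol reaction energy in electronic energy between the separate, relaxed molecules of the two sides at B3LYP-D3(BJ)/def2-SVP in the gas phase. The same structures show a -46.9 kcal/mol reaction energy in electronic energy between the separate, relaxed molecules of the two sides at B3LYP/def2-SVP//B3LYP-D3(BJ)/def2-SVP in the gas phase. The third value is a -54.9 kcal/mol reaction energy in electronic energy between the separate, relaxed molecules of the two sides at M06-2X/6-311+G(d,p)//B3LYP-D3(BJ)/def2-SVP in the gas phase. The fourth is a -58.3 kcal/mol reaction energy in electronic energy between the separate, relaxed molecules of the two sides at M06-2X/6-31G(d)//B3LYP-D3(BJ)/def2-SVP in the gas phase.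

Finally the shifts. On the dispersion term, at B3LYP-D3(BJ)/def2-SVP, in electronic energy, the D3(BJ) dispersion term lowers the barrier, counted from the separated molecules, by 6.2 kcal/mol. Set against B3LYP-D3(BJ)/def2-SVP, M06-2X/6-311+G(d,p)//B3LYP-D3(BJ)/def2-SVP raises the barrier, counted from the separated molecules, by 5.1 kcal/mol, both in electronic energy in the gas phase. Set against B3LYP-D3(BJ)/def2-SVP, M06-2X/6-31G(d)//B3LYP-D3(BJ)/def2-SVP raises the barrier, counted from the separated molecules, by 3.6 kcal/mol, both in electronic energy in the gas phase.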